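`F/[CH:4]=[CH:7]/[CH:8]=[CH2:5].O=C(C(F)(F)F)[CH:2]=[CH2:9]`

Two new bonds have to be made: C5-C9 forms, and C4-C2 forms. They join the four-carbon chain of `F/[CH:4]=[CH:7]/[CH:8]=[CH2:5]`, whose ends are C4 and C5, to the two alkene carbons of `O=C(C(F)(F)F)[CH:2]=[CH2:9]`. C4 bears the fluorine, and C2 bears the carbonyl group with its trifluoromethyl group. Inside the chain, C5-C8 drops to a single bond, C7-C4 drops to a single bond, and C8-C7 rises to a double bond. In the other molecule, C9-C2 drops to a single bond. The outcome as drawn is `O=C(C(F)(F)F)[C@H:2]1[C@@H:4](F)[CH:7]=[CH:8][CH2:5][CH2:9]1`, a cyclohexene in which the fluorine and the acyl group stand on neighbouring ring carbons.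

At the saddle point the reacting atoms form a ring of six atoms, with the four-carbon chain s-cis and the approach endo. This saddle point and the minima on both sides of it were optimised at B3LYP-D3(BJ)/def2-SVP in the gas phase. Each of the other levels enters as a single point on those same geometries. How high is the barrier, and by how much does its value differ when the energy is taken at one of the other levels?

The convention comes before any energy: the level is B3LYP-D3(BJ)/def2-SVP in the gas phase and the energies are given in electronic energy, unless something else is named; a barrier is counted from the separated molecules.

The shifts are taken with the basis set changed and then with the other level. For this saddle point, set against B3LYP-D3(BJ)/def2-SVP, B3LYP-D3(BJ)/def2-TZVP//B3LYP-D3(BJ)/def2-SVP raises the barrier, counted from the separated molecules, by 4.8 kcal/mol, both in electronic energy in the gas phase. Likewise, set against B3LYP-D3(BJ)/def2-SVP, ωB97X-D/def2-TZVP//B3LYP-D3(BJ)/def2-SVP raises the barrier, counted from the separated molecules, by 8.6 kcal/mol, both in electronic energy in the gas phase.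

What are the barriers themselves, in that order of levels? In the calculation, on the geometries optimised at B3LYP-D3(BJ)/def2-SVP, the saddle point's and those of the minima on both sides, the barrier in electronic energy above the separated molecules in the gas phase comes to 4.5 kcal/mol at B3LYP-D3(BJ)/def2-SVP, 9.3 kcal/mol at B3LYP-D3(BJ)/def2-TZVP and 13.1 kcal/mol at ωB97X-D/def2-TZVP.

There remains the energy of the whole step, from the two molecules to the cyclohexene. At the geometry's own level the calculation finds a reaction energy in electronic energy between the separate, relaxed molecules of the two sides at B3LYP-D3(BJ)/def2-SVP in the gas phase that comes to -46.0 kcal/mol. Next stands a reaction energy in electronic energy between the separate, relaxed molecules of the two sides at B3LYP-D3(BJ)/def2-TZVP//B3LYP-D3(BJ)/def2-SVP in the gas phase that comes to -37.8 kcal/mol. The third value is a reaction energy in electronic energy between the separate, relaxed molecules of the two sides at ωB97X-D/def2-TZVP//B3LYP-D3(BJ)/def2-SVP in the gas phase that comes to -45.6 kcal/mol.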